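Both reactions start from the same azide, `N#CC[N:4]=[N+:6]=[N-:2]`, whose N4 carries a cyanomethyl group. Its partner is either `C/[CH:5]=[CH:8]\C#N` or `C/[CH:5]=[CH:8]\OC`. In each alkene C5 bears a methyl group and C8 bears the group that varies: a cyano group in one member, a methoxy group in the other. The changed group stands directly on a reacting atom: C8 forms a new bond to N4, while C5 forms a new bond to N2. The reacting atoms make a ring of five atoms.

What would one say from these structures alone? The forecaster reasoned that a cyano group would lower the empty orbital of the alkene and polarise its double bond. The forecaster mistakenly took that to make C8 a good acceptor for the azide, though the cyano group makes the far carbon, C5, the electrophilic end. A methoxy group would raise the filled orbital of the alkene instead, and that orbital would pair with the empty orbital of the azide. The forecaster thought the oxygen lone pair would be partly decoupled at C8 as that carbon pyramidalises. It judged that the acceptor activation would outweigh the donor activation with this azide. It expected the cyano member to have the lower barrier, and it guessed a size for the gap.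

Energies are given in electronic energy at ωB97M-V/def2-TZVP//B3LYP-D3(BJ)/def2-SVP in the gas phase, unless something else is named, and a barrier is counted from the separated molecules. On the direction of the gap, the blind forecast that the cyano member would have the lower barrier does not hold: the barrier in electronic energy above the separated molecules at ωB97M-V/def2-TZVP//B3LYP-D3(BJ)/def2-SVP in the gas phase for the methoxy member, 15.7 kcal/mol, is lower than that for the cyano member, 20.4 kcal/mol. The blind forecast of 1.5 kcal/mol for the gap by which the cyano member would lie below the other, both barriers taken in electronic energy above the separated molecules at ωB97M-V/def2-TZVP//B3LYP-D3(BJ)/def2-SVP in the gas phase, came out 6.2 kcal/mol too large. Set side by side, the barrier in electronic energy above the separated molecules at ωB97M-V/def2-TZVP//B3LYP-D3(BJ)/def2-SVP in the gas phase of the methoxy member lies 4.7 kcal/mol below that of the cyano member.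

A barrier alone leaves open what happens at the transition state of each member. The charges are IAO charges and the bond orders are of Wiberg's kind, in the IAO basis, at B3LYP-D3(BJ)/def2-SVP. The varied group sits on C8, and the bond to ask about next is N4-C8. How far has it come in each member? The share of its change in bond order that N4-C8 has made at the transition state of the cyano member, 33%, is larger than that at the transition state of the methoxy member, 22%. And N2-C5, at the methyl-bearing end? The share of its change in bond order that N2-C5 has made at the transition state of the cyano member, 44%, and that at the transition state of the methoxy member, 47%, are about the same. At the transition state of the methoxy member, N2-C5 is further along than N4-C8. Where do the two transition states stand on the path as a whole? The transition state is early in both members.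

Which charges do the reacting atoms carry there? At the atom that bears the varied group, the charge on C8 at the transition state of the cyano member, -0.16 e, is more negative than that at the transition state of the methoxy member, 0.12 e. At its new neighbour, the charge on N4 at the transition state of the cyano member, -0.19 e, is more positive than that at the transition state of the methoxy member, -0.31 e. Across the ring, the charge on C5 at the transition state of the methoxy member, -0.14 e, is more negative than that at the transition state of the cyano member, -0.08 e. Its new neighbour completes the set: the charge on N2 at the transition state of the cyano member, -0.15 e, is more positive than that at the transition state of the methoxy member, -0.18 e.

Where does each step end? The reaction energy in electronic energy between the separate, relaxed molecules of the two sides at ωB97M-V/def2-TZVP//B3LYP-D3(BJ)/def2-SVP in the gas phase for the cyano member, -27.5 kcal/mol, is higher than that for the methoxy member, -37.2 kcal/mol. For the method that supplied the geometries, the barrier in electronic energy above the separated molecules at B3LYP-D3(BJ)/def2-SVP in the gas phase for the cyano member, 14.1 kcal/mol, is higher than that for the methoxy member, 9.0 kcal/mol.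

Does the share of change that N4-C8 has made at the transition state go along with the barrier here?

In this pair the lower barrier in electronic energy above the separated molecules at ωB97M-V/def2-TZVP//B3LYP-D3(BJ)/def2-SVP in the gas phase goes with the smaller share of its change in bond order that N4-C8 has made at the transition state.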